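The ring in which the bonds change has six atoms, and the drawing names them: `Br[c:3]1o[cH:9][cH:6][cH:2]1.CCC(=O)/[CH:7]=[CH:8]\C>>CCC(=O)[C@H:7]1[C@@:3]2(Br)O[C@H:9]([CH:6]=[CH:2]2)[C@H:8]1C`. Going round, they are C3, C2, C6, C9, C8 and C7. The step drawn here, read from left to right, is a Diels-Alder reaction.

What has to be known at the outset is which bonds are at stake. Two bonds form, C3-C7 and C9-C8. C7-C8 drops to a single bond, as do C3-C2 and C6-C9, and C2-C6 rises to a double bond. The bromine stands on C3, the propanoyl group on C7 and the methyl group on C8. The transition state is exo, with the propanoyl group as its reference group.

That settles the atoms, yet a sceptic still asks what "the barrier" refers to. How high is the saddle point, counted from where, and in which kind of energy? Does the figure stay put under another level or another medium?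

A figure means nothing until its terms are fixed: what follows is electronic energy at ωB97M-V/def2-TZVP on geometries from B3LYP-D3(BJ)/def2-SVP in the gas phase, with each barrier counted from the separated molecules, wherever nothing else is named. On those terms the calculation puts the step at a 20.5 kcal/mol barrier above the separated molecules, in electronic energy at ωB97M-V/def2-TZVP//B3LYP-D3(BJ)/def2-SVP in the gas phase.

Is that bare figure the one to quote? Zero-point energy is the next term to ask about, and with it the step carries a 21.9 kcal/mol barrier above the separated molecules, in electronic energy with zero-point energy at ωB97M-V/def2-TZVP//B3LYP-D3(BJ)/def2-SVP in the gas phase. The enthalpy of activation is the enthalpy of the saddle point minus the enthalpy of the separated molecules. For this step the computed value is a 21.2 kcal/mol barrier above the separated molecules, in enthalpy at ωB97M-V/def2-TZVP//B3LYP-D3(BJ)/def2-SVP in the gas phase.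

What about free energy? The harmonic treatment yields a 36.0 kcal/mol barrier above the separated molecules, in free energy (harmonic, 1 atm) at ωB97M-V/def2-TZVP//B3LYP-D3(BJ)/def2-SVP in the gas phase. Do the low modes matter? Treated after Grimme, they give a 36.3 kcal/mol barrier above the separated molecules, in free energy (low modes after Grimme, 1 atm) at ωB97M-V/def2-TZVP//B3LYP-D3(BJ)/def2-SVP in the gas phase. And the standard state? The harmonic figure for the other state is a 34.1 kcal/mol barrier above the separated molecules, in free energy (harmonic, 1 M) at ωB97M-V/def2-TZVP//B3LYP-D3(BJ)/def2-SVP in the gas phase. Combining that state with the Grimme treatment yields a 34.4 kcal/mol barrier above the separated molecules, in free energy (low modes after Grimme, 1 M) at ωB97M-V/def2-TZVP//B3LYP-D3(BJ)/def2-SVP in the gas phase.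

Now the level of theory. One set of structures, the saddle point and the minima on both sides as optimised at B3LYP-D3(BJ)/def2-SVP, gives a barrier in electronic energy above the separated molecules in the gas phase of 17.0 kcal/mol at B3LYP-D3(BJ)/def2-SVP, 16.4 kcal/mol at B3LYP-D3(BJ)/6-31G(d), 20.8 kcal/mol at M06-2X/def2-TZVP, 16.7 kcal/mol at PBE0-D3(BJ)/def2-TZVP and 20.5 kcal/mol at ωB97M-V/def2-TZVP. How does each compare with the level of the geometry itself? Taken one at a time, going from B3LYP-D3(BJ)/def2-SVP to B3LYP-D3(BJ)/6-31G(d)//B3LYP-D3(BJ)/def2-SVP, in electronic energy in the gas phase, moves the barrier, counted from the separated molecules, by 0.6 kcal/mol: the two values count as about the same. Next, going from B3LYP-D3(BJ)/def2-SVP to M06-2X/def2-TZVP//B3LYP-D3(BJ)/def2-SVP, in electronic energy in the gas phase, raises the barrier, counted from the separated molecules, by 3.8 kcal/mol. And going from B3LYP-D3(BJ)/def2-SVP to PBE0-D3(BJ)/def2-TZVP//B3LYP-D3(BJ)/def2-SVP, in electronic energy in the gas phase, moves the barrier, counted from the separated molecules, by 0.3 kcal/mol: the two values count as about the same.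

Is the barrier tied to the absence of any surrounding medium? At B3LYP-D3(BJ)/def2-SVP, in electronic energy, a conductor-like polarizable continuum model of acetonitrile in place of the gas phase moves the barrier, counted from the separated molecules, by 0.9 kcal/mol: the two values count as about the same. With the second continuum treatment, at B3LYP-D3(BJ)/def2-SVP, in electronic energy, the SMD (solvation model based on density) continuum model of acetonitrile in place of the gas phase moves the barrier, counted from the separated molecules, by 0.4 kcal/mol: the two values count as about the same. Another solvent comes next: at B3LYP-D3(BJ)/def2-SVP, in electronic energy, a conductor-like polarizable continuum model of toluene in place of the gas phase moves the barrier, counted from the separated molecules, by 0.4 kcal/mol: the two values count as about the same. Its second treatment completes the set: at B3LYP-D3(BJ)/def2-SVP, in electronic energy, the SMD (solvation model based on density) continuum model of toluene in place of the gas phase moves the barrier, counted from the separated molecules, by 0.6 kcal/mol: the two values count as about the same.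

Where does the step lead? The step has a reaction energy of -1.1 kcal/mol between the minima at the two ends of the path, in electronic energy at B3LYP-D3(BJ)/def2-SVP in the gas phase. The path closes with a reaction energy of -8.2 kcal/mol between the minima at the two ends of the path, in electronic energy at ωB97M-V/def2-TZVP//B3LYP-D3(BJ)/def2-SVP in the gas phase.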